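Which bonds change when `[H]/[N:2]=[CH:6]/[C:5](C)=[CH:8]/N` closes to `C[C:5]1=[CH:6][NH:2][CH:8]1N`, and what barrier does the step have? In the open-chain reactant a hydrogen sits on N2, a hydrogen sits on C6, a methyl group sits on C5, and C8 carries a hydrogen and an amino group. Its class: steps of two public data sets, computed anew, in which bonds between the same elements form, break and change their order in the same pattern.

The reactant is a chain of four reacting atoms, N2, C6, C5 and C8, with the methyl group and the amino group as its branches. Two double bonds are drawn in this chain: the imine bond between N2 and C6, and the bond between C5 and C8. A single bond, C5-C6, joins them. The ends of the chain, N2 and C8, are not bonded to each other in the reactant. Both structures hold the same atoms, and each hydrogen stays on the atom that bears it in the reactant, so no hydrogen shifts and the step takes place within one molecule.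

C8-N2 forms, and this is the one new bond. C5-C8 drops to a single bond. C5-C6 rises to a double bond. C6-N2 drops to a single bond. The step breaks no bond. At the saddle point the reacting atoms form a ring of four atoms. The amino nitrogen stays singly bonded to C8 in both drawings, and the methyl group keeps its bond to C5.

The product holds a new four-membered ring of one nitrogen and three carbons. Its one double bond lies between C5 and C6. N2 now bears its hydrogen and two ring carbons, and C8 is a saturated ring carbon that bears a hydrogen and the amino group.

Electronic energies in the gas phase, barriers from the minimum at the reactant end of the path; both levels on geometries from B3LYP-D3(BJ)/def2-SVP. 37.9 kcal/mol at M06-2X/def2-TZVP, 36.5 kcal/mol at ωB97M-V/def2-TZVP: this step's barrier moves by -1.4 kcal/mol between the two. The 261 steps of its class computed alike show -1.6 kcal/mol in the median for that change, eight of ten between -2.2 kcal/mol and -1.2 kcal/mol: this step lies inside that span. The barrier at M06-2X/def2-TZVP with the class's median added came within 0.6 kcal/mol of the barrier at ωB97M-V/def2-TZVP in eight of ten or more of these steps: allow for as much on a next step of the class. On this step itself 37.9 kcal/mol with the median added gives 36.3 kcal/mol, 0.2 kcal/mol from the 36.5 kcal/mol at ωB97M-V/def2-TZVP: within that allowance; without the median added the miss is 1.4 kcal/mol; this step is itself among the 261 steps counted.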